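The ring of atoms in which the bonds change belongs to the saddle point of the step `c1ccc(/[CH:9]=[CH:2]\[O:6][CH2:7][CH:3]=[CH2:1])cc1>>c1ccc([C@@H:9]([CH2:1][CH:3]=[CH2:7])[CH:2]=[O:6])cc1`, and it holds six atoms in a chair: C9, C2, O6, C7, C3 and C1. In the reactant as drawn, these atoms form an open chain. C9 carries the phenyl group and is double-bonded to C2. C2 is bonded to O6, O6 to the methylene carbon C7, and C7 to C3, which is double-bonded to the terminal methylene carbon C1. The reactant is therefore an ether with a carbon-carbon double bond on each side of the oxygen: C9-C2 on one side, C3-C1 on the other.

Reading across the arrow gives the changes. C9-C1 forms and joins the two ends of the chain. O6-C7 breaks and parts the oxygen from the methylene carbon. C2-O6 rises to a double bond, which gives the aldehyde group, and C9-C2 drops to a single bond. On the other arm, C7-C3 rises to a double bond and C3-C1 drops to a single bond. One bond forms, one breaks and four change their order. No atom enters or leaves, so reactant and product are isomers.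

In the product, C9 still bears the phenyl group and its hydrogen, and it is also bonded to the aldehyde carbon C2 and to C1. C1, terminal in the reactant, now belongs to an allyl arm on C9. The terminal carbon of that arm is C7, the atom that was bonded to oxygen. With four different groups on it, C9 is a stereocentre in the product as drawn. The question that remains is how high the barrier of this step stands.

Each number in a solvent rests on single points at the gas-phase geometries, in electronic energy at B3LYP-D3(BJ)/def2-SVP, and is set against the gas phase; the barrier is counted from the minimum at the reactant end of the path; up to 0.5 kcal/mol counts as about the same. For this step the calculation gives a barrier of 25.0 kcal/mol in the gas phase. In acetonitrile the conductor-like model lowers the barrier by 0.2 kcal/mol and SMD raises it by 0.3 kcal/mol: both count as about the same as in the gas phase. In toluene the conductor-like model lowers the barrier by 0.1 kcal/mol and SMD raises it by 0.2 kcal/mol: both count as about the same as in the gas phase. In the conductor-like model the barrier comes out about the same in acetonitrile and in toluene: 0.1 kcal/mol apart. The charges are IAO charges. The labelled atoms are C9, C2, O6, C7, C3 and C1 as drawn, and at them C9-C1 forms, O6-C7 breaks, C2-O6 and C7-C3 rise to double bonds, and C9-C2 and C3-C1 drop to single bonds. At the transition state the labelled atoms bear 0.19 e more charge, signs aside, than at the reactant end of the path. Of every 100 steps computed alike whose labelled atoms bear over 0.10 e more charge, signs aside, at the transition state, acetonitrile in the conductor-like model lowers the barrier in 62, leaves it about the same in 21 and raises it in 17: this step is one of the 21 with about the same barrier; in SMD acetonitrile leaves this step's barrier about the same.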